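`O=C([O:6][C:2]1([C:4](=O)Nc2ccc(cc2)[N+](=O)[O-])[CH2:7][CH2:5][CH2:8][CH2:1][CH2:3]1)C`

The part that moves is the all-carbon ring C2-C3-C1-C8-C5-C7 of this molecule: `O=C([O:6][C:2]1([C:4](=O)Nc2ccc(cc2)[N+](=O)[O-])[CH2:7][CH2:5][CH2:8][CH2:1][CH2:3]1)C`. Look first at C2, the one ring atom that carries groups; every other ring atom is a bare methylene, and C8 lies straight across the ring from it.

OrbMol v2 (a neural network potential) gave both energies and geometries.

Two groups share C2, flanked in the ring by C3 and C7. O6 is the ester oxygen of an acetate, and C4 is the carbonyl carbon of an amide whose nitrogen holds a phenyl ring, with a nitro group opposite that nitrogen.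

What happens here is a cyclohexane ring passing out of its chair.

The drawing leaves several questions open, dear colleague. Which group on C2 stands axial, and which equatorial? What shape does the ring reach on leaving? How far does the ring pucker along the way? What does the passage cost, and how far above the start does it end?

In the chair, O6 on C2 is equatorial and C4 on C2 is axial. A chair lies at the start and a twist-boat at the end. The total pucker of the ring reads 0.57 Å at the top of the barrier, against 0.55 Å in the chair and 0.78 Å in the twist-boat.

The potential approximates ωB97M-V with def2-TZVPD.

Now for the energies.

The zero is the first minimum, with gas-phase electronic energy.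

The ring crosses a 9.7 kcal/mol barrier.

The path started from one starting conformer.

The second minimum sits 3.5 kcal/mol above the first. The twist-boat faces 6.2 kcal/mol for the reverse step. A chair with an axial group need not be the lower of the ring's two chairs.

Other ways out of this chair, and the other chair, were not computed.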